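`C/[N+:4]([CH2-:7])=[CH:1]/[C:5](C)=O.C[CH:2]=[CH2:3]>>C[N:4]1[CH2:7][CH2:3][C@H:2](C)[C@H:1]1[C:5](C)=O`

`CC/[CH:1]=[N+:4](/C)[CH2-:7].C[CH:2]=[CH2:3]>>CC[C@H:1]1[N:4](C)[CH2:7][CH2:3][C@@H:2]1C`

Taken from left to right as drawn, each of the two reactions is a 1,3-dipolar cycloaddition of an azomethine ylide to an alkene.

In both the acetyl member and the ethyl member, the alkene on the left-hand side is propene, with C2 as its methyl-bearing carbon and C3 as its terminal methylene carbon. Its partner in each case is an azomethine ylide with a methyl group on N4, a methylene end at C7 and a carbon C1 joined to N4 by a double bond; N4 carries a positive formal charge and C7 a negative one. The right-hand side of each reaction is a single molecule, a pyrrolidine whose five-membered ring runs N4, C7, C3, C2, C1. The new bonds are C1-C2 and C7-C3, and these two close the ring. C2-C3 drops to a single bond, the carbon-nitrogen double bond at C1 is drawn single on the right-hand side, and both formal charges are gone. No pair of atoms bonded on the left-hand side comes apart. The one group that is changed stands on C1: in the acetyl member it is an acetyl group, bound through its carbonyl carbon C5, and in the ethyl member an ethyl group. On each side of both reactions this group sits directly on an atom whose bonds change, and on the right-hand side C1 is the ring carbon between N4 and C2.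

The same structures, those optimised at B3LYP-D3(BJ)/def2-SVP, are used at both levels; the four reaction energies are electronic energies, computed for the gas phase; for both members the reaction energy is taken between the separate, relaxed molecules of the two sides, right-hand side less left-hand side; lower means more negative or less positive, and a lower member is named only where the two differ by more than 1.0 kcal/mol.

The reaction energies at B3LYP-D3(BJ)/def2-SVP are -51.2 kcal/mol (the acetyl member) and -66.8 kcal/mol (the ethyl member), so that the ethyl member lies 15.6 kcal/mol lower.

At B3LYP-D3(BJ)/def2-TZVP the acetyl member shows a reaction energy of -44.6 kcal/mol, the ethyl member one of -59.3 kcal/mol; the difference comes to 14.7 kcal/mol, and the lower value belongs to the ethyl member.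

The difference, the ethyl member's reaction energy less the acetyl member's, is what a formal exchange would cost or give: the ethyl member's reaction forwards together with the acetyl member's backwards.

On going from B3LYP-D3(BJ)/def2-SVP to B3LYP-D3(BJ)/def2-TZVP the reaction energy of the acetyl member shifts by +6.6 kcal/mol, the one of the ethyl member by +7.5 kcal/mol; the difference was -15.6 kcal/mol and becomes -14.7 kcal/mol: a change of 0.9 kcal/mol.

The count for this class covers 603 pairs built from 487 reactions: a reaction energy shifts by 6.9 kcal/mol in the median, a difference by 0.5 kcal/mol (sizes only); eight in ten differences change by 1.1 kcal/mol at most; ranking is possible at B3LYP-D3(BJ)/def2-SVP for 488 pairs: at B3LYP-D3(BJ)/def2-TZVP the ranking comes out the same in 441, opposite in none, too close to call in 47; the pairs counted for the class include this pair.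

On a further pair from this class, no correction is applied: the difference at B3LYP-D3(BJ)/def2-SVP is taken over at B3LYP-D3(BJ)/def2-TZVP, and eight times out of ten that misses by 1.1 kcal/mol or less; the ranking is kept in 441 of 488 ranked pairs; a difference changes by 0.5 kcal/mol in the median, a reaction energy on its own shifts by 6.9 kcal/mol: at least twice as much; the counts compare one setting with the other and give no verdict on either level.

This pair's own difference changes by 0.9 kcal/mol between the two settings, within the rule's 1.1 kcal/mol; the ethyl member stays the lower member, at B3LYP-D3(BJ)/def2-SVP and at B3LYP-D3(BJ)/def2-TZVP.

How often such an estimate holds was counted on some computed cases of the class; for further cases it may hold less often.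

The reaction energies are better taken from ωB97M-V/def2-TZVP, which on the same geometries gives -57.3 kcal/mol for the acetyl member and -71.3 kcal/mol for the ethyl member.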